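`[CH:8]#[N+:9][O-:3].O=C1CCC[CH:2]=[C:7]1Cl`

Start with what hangs on the double bond. Every partner here is a cyclohexenone with its double bond between C2 and C7. C7 is the alkene carbon joined directly to the ketone carbon, and it carries the group that changes. C2, at the other end of the double bond, carries a hydrogen and a ring methylene. The four as drawn are the chloro member `O=C1CCC[CH:2]=[C:7]1Cl`, the methoxycarbonyl member `COC(=O)C1=CCCCC1=O`, the methoxy member `COC1=CCCCC1=O` and the fluoro member `O=C1CCCC=C1F`. Each one meets the same partner, the simplest nitrile oxide `[CH:8]#[N+:9][O-:3]`, with C8, N9 and O3 in a row.

Sort them by what is attached to C7. The chloro and fluoro members form a pair, with a single halogen atom on that carbon. In the methoxy member an oxygen is bonded to C7, and that oxygen carries a methyl group. In the methoxycarbonyl member the atom on C7 is the carbonyl carbon of an ester, and C7 is then joined to two carbonyl carbons. Its methoxy unit hangs on that ester carbon, not on C7.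

The reaction itself is the same in all four, written here for the chloro case: `[CH:8]#[N+:9][O-:3].O=C1CCC[CH:2]=[C:7]1Cl>>O=C1CCC[C@@H:2]2[CH:8]=[N:9][O:3][C@:7]12Cl`. C8-C2 forms, O3-C7 forms, C8-N9 drops to a double bond, and C2-C7 drops to a single bond. At the transition state the reacting atoms form a ring of five atoms in every member. The product keeps the six-membered ring and has a new five-membered ring fused onto it. In that product C7 holds O3, C2, the ketone carbon and the varied group, while C2 holds C8, C7, a ring methylene and its hydrogen. The ketone carbonyl is drawn unchanged from start to product, and the three ring methylenes are untouched. The group that changes thus sits directly on a reacting atom, at the carbon that takes O3.

The forecaster reasoned from the drawings alone that the main interaction would be the filled orbital of the dipole feeding into the empty orbital of the enone. It reasoned that anything lowering that empty orbital should speed the reaction, and that anything pushing electron density into the double bond should slow it. The ester group should act as a second acceptor and lower the empty orbital further, so the methoxycarbonyl member should have the lowest barrier. The methoxy group was thought to be a strong lone-pair donor placed directly on the double bond, and that member should have the highest barrier. The forecaster thought that both halogens would help by inductive withdrawal and hurt by lone-pair donation. It argued that fluorine would be the stronger donor and that chlorine would cope better with the charge shift at C7. The chloro member should then have a lower barrier than the fluoro member, and both should fall between the ester and methoxy cases.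

Now the calculation. Energies are given in electronic energy at ωB97M-V/def2-TZVP//B3LYP-D3(BJ)/def2-SVP in the gas phase, unless something else is named, and a barrier is counted from the separated molecules. The four barriers come first. The blind forecast that the barriers would rise in the order the methoxycarbonyl member, the chloro member, the fluoro member and the methoxy member does not hold: in rising order of the barrier in electronic energy above the separated molecules at ωB97M-V/def2-TZVP//B3LYP-D3(BJ)/def2-SVP in the gas phase: the methoxy member, 12.2 kcal/mol; the methoxycarbonyl member, 13.4 kcal/mol; the fluoro member, 14.6 kcal/mol, and the chloro member, 14.7 kcal/mol, about the same. The four members span a range of 2.5 kcal/mol between the lowest and the highest value of the barrier in electronic energy above the separated molecules at ωB97M-V/def2-TZVP//B3LYP-D3(BJ)/def2-SVP in the gas phase in the series.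

The next look goes to the reaction energies. In rising order of the reaction energy in electronic energy between the separate, relaxed molecules of the two sides at ωB97M-V/def2-TZVP//B3LYP-D3(BJ)/def2-SVP in the gas phase: the fluoro member, -50.8 kcal/mol; the methoxy member, -49.2 kcal/mol; the chloro member, -45.0 kcal/mol, and the methoxycarbonyl member, -44.0 kcal/mol, about the same. Does the reaction energy go along with the barrier here?

Among the four members, in two of the four pairs that differ in both, the lower barrier in electronic energy above the separated molecules at ωB97M-V/def2-TZVP//B3LYP-D3(BJ)/def2-SVP in the gas phase goes with the lower reaction energy between the separate, relaxed molecules of the two sides, in the other two with the higher: the two do not go one way together; in one further pair the barrier differs though the reaction energy does not.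

Next come the two new bonds at the transition state. Bond orders are Wiberg bond orders in the IAO basis, at B3LYP-D3(BJ)/def2-SVP. The transition state is early in all four members. How evenly do the two new bonds share the work? In rising order of the synchronicity at the transition state: the methoxy member, 0.55; the chloro member, 0.61, and the fluoro member, 0.63, and the methoxycarbonyl member, 0.64, about the same.

Take the members one at a time, in the order they were drawn. C8-C2 stands at 36% of its change in bond order at the transition state of the chloro member, and O3-C7 stands at 16% of its change in bond order. On average the two forming bonds stand at 26% of their change in bond order. With the ester on C7, C8-C2 stands at 37% of its change in bond order at the transition state of the methoxycarbonyl member, while O3-C7 stands at 17% of its change in bond order. On average the two forming bonds stand at 27% of their change in bond order. The methoxy member comes next: C8-C2 stands at 29% of its change in bond order at the transition state of the methoxy member, and O3-C7 stands at 11% of its change in bond order. On average the two forming bonds stand at 20% of their change in bond order. For fluorine on C7, C8-C2 stands at 34% of its change in bond order at the transition state of the fluoro member, and O3-C7 stands at 15% of its change in bond order. On average the two forming bonds stand at 25% of their change in bond order.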